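`C[Si:2](C)(c1ccco1)[CH2:6][C:7]#[N:5]`

Here is the 2-furyl member as drawn, with two methyl groups, a 2-furyl ring and a methylene carbon on Si2: `C[Si:2](C)(c1ccco1)[CH2:6][C:7]#[N:5]>>C[Si:2](C)(c1ccco1)[N:5]=[C:7]=[CH2:6]`. You can see that C6 carries the cyano group, with C7 triple-bonded to N5. What must happen? Si2-C6 breaks and Si2-N5 forms, so silicon moves from carbon to nitrogen. C6-C7 rises to a double bond and C7-N5 drops to a double bond.

Now bring in the second member, `COc1ccccc1[Si:2](C)(C)[CH2:6][C:7]#[N:5]`. What is changed? A 2-methoxyphenyl group replaces the 2-furyl group. Where does it sit? On Si2 itself, the atom that gains one bond and loses another.

What would you forecast from the structures alone? The forecaster reasoned that barriers for this shift should fall as silicon becomes more electrophilic. The forecaster reasoned that the furan oxygen would pull density from the carbon bound to silicon. The forecaster thought the methoxy group would enrich the carbon bound to silicon. The forecaster expected the 2-furyl member to have the lower barrier. It reasoned that two such groups on silicon should not differ greatly in their electronic effect, so the gap should stay small.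

Here the level is ωB97M-V/def2-TZVP//B3LYP-D3(BJ)/def2-SVP in the gas phase, energies are told in electronic energy and a barrier is measured from the reactant at its lowest located minimum, save where something else is named. The blind forecast that the 2-furyl member would have the lower barrier holds: the barrier in electronic energy above the reactant at its lowest located minimum at ωB97M-V/def2-TZVP//B3LYP-D3(BJ)/def2-SVP in the gas phase for the 2-methoxyphenyl member, 55.0 kcal/mol, is higher than that for the 2-furyl member, 51.8 kcal/mol. On the size of the gap, the blind forecast of 1.5 kcal/mol for the gap by which the 2-furyl member would lie below the other, both barriers taken in electronic energy above the reactant at its lowest located minimum at ωB97M-V/def2-TZVP//B3LYP-D3(BJ)/def2-SVP in the gas phase, came out 1.7 kcal/mol too small, which counts as a hit. Read across the pair, the barrier in electronic energy above the reactant at its lowest located minimum at ωB97M-V/def2-TZVP//B3LYP-D3(BJ)/def2-SVP in the gas phase of the 2-methoxyphenyl member lies 3.2 kcal/mol above that of the 2-furyl member.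

What do you find at each transition state? Keep one convention in mind here: by bond order is meant the Wiberg bond order in the IAO basis, by charge the IAO charge, at B3LYP-D3(BJ)/def2-SVP. In the calculation, the transition state is central in both members. The 2-furyl member shows lengths of 2.29 Å for Si2-N5 and 2.43 Å for Si2-C6 at the transition state of the 2-furyl member. The 2-methoxyphenyl member shows lengths of 2.36 Å for Si2-N5 and 2.45 Å for Si2-C6 at the transition state of the 2-methoxyphenyl member.

Take the bond that forms, Si2-N5. Si2-N5 at the transition state of the 2-furyl member, 2.29 Å, is shorter than that bond at the transition state of the 2-methoxyphenyl member, 2.36 Å. Then take the bond that breaks, Si2-C6, along with the charges on the reacting atoms. Here the two members are about the same in the Si2-C6 distance, the charge on Si2, the charge on C6 and the charge on N5, all at the transition state.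

How evenly do the two bonds change in each member? At the transition state of the 2-furyl member, Si2-C6 is further along than Si2-N5, and at the transition state of the 2-methoxyphenyl member, Si2-N5 is less advanced than Si2-C6.

Where does the step end? The reaction energy in electronic energy between the reactant and the product, each at its lowest located minimum at ωB97M-V/def2-TZVP//B3LYP-D3(BJ)/def2-SVP in the gas phase for the 2-furyl member, 9.5 kcal/mol, and that for the 2-methoxyphenyl member, 9.5 kcal/mol, are about the same.

Does the length of the forming bond at the transition state go along with the barrier?

In this pair the lower barrier in electronic energy above the reactant at its lowest located minimum at ωB97M-V/def2-TZVP//B3LYP-D3(BJ)/def2-SVP in the gas phase goes with the shorter Si2-N5 distance at the transition state.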